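`N#CC[N:5]=[N+:9]=[N-:6].CC/[CH:7]=[CH:8]\C`

Let us put the bonds on the board. N5-C7 forms and N6-C8 forms. These are the two new bonds, and no bond of either molecule is broken outright. C7-C8 drops to a single bond, and so does N5-N9.

The azide is `N#CC[N:5]=[N+:9]=[N-:6]`. N5 carries the methylene group with the cyano group at its end, N9 is the middle nitrogen with the formal positive charge, and N6 is the terminal nitrogen with the formal negative charge. The alkene is `CC/[CH:7]=[CH:8]\C`, with an ethyl group on C7 and a methyl group on C8, drawn on the same side of the double bond. The product is `CC[C@@H:7]1[N:5](CC#N)[N:9]=[N:6][C@@H:8]1C`. In it we read a chain that closes on itself through C7, N5, N9, N6 and C8, with the ethyl and methyl groups now on neighbouring stereocentres.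

At the saddle point the reacting atoms form a ring of five atoms. The saddle point and the minima on both sides are optimised at B3LYP-D3(BJ)/def2-SVP in the gas phase, and we keep these structures while we change the level for the energy alone.

What do we want to know? How high is the barrier at the level of the geometries? What does each of the other two levels give for it? And by how much does each of them shift the number?

Before any number goes on the board, our convention: energies are given in electronic energy at B3LYP-D3(BJ)/def2-SVP in the gas phase, unless something else is named, and a barrier is counted from the separated molecules.

Now the barriers, level by level: keeping the structures of the saddle point and of the minima on both sides as B3LYP-D3(BJ)/def2-SVP gave them, the barrier in electronic energy above the separated molecules in the gas phase is 11.3 kcal/mol at B3LYP-D3(BJ)/def2-SVP, 20.0 kcal/mol at M06-2X/def2-TZVP and 15.5 kcal/mol at ωB97X-D/def2-SVP.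

The reaction energies get a line of their own. For the level of the geometries we write down a reaction energy of -32.4 kcal/mol in electronic energy between the separate, relaxed molecules of the two sides at B3LYP-D3(BJ)/def2-SVP in the gas phase. Beside it we write a reaction energy of -33.3 kcal/mol in electronic energy between the separate, relaxed molecules of the two sides at M06-2X/def2-TZVP//B3LYP-D3(BJ)/def2-SVP in the gas phase. The third entry is a reaction energy of -39.7 kcal/mol in electronic energy between the separate, relaxed molecules of the two sides at ωB97X-D/def2-SVP//B3LYP-D3(BJ)/def2-SVP in the gas phase.

Then the shifts in the barrier, in the same order of levels. Set against B3LYP-D3(BJ)/def2-SVP, M06-2X/def2-TZVP//B3LYP-D3(BJ)/def2-SVP raises the barrier, counted from the separated molecules, by 8.7 kcal/mol, both in electronic energy in the gas phase. Set against B3LYP-D3(BJ)/def2-SVP, ωB97X-D/def2-SVP//B3LYP-D3(BJ)/def2-SVP raises the barrier, counted from the separated molecules, by 4.2 kcal/mol, both in electronic energy in the gas phase.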